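`O[C:8]#[C:9][N:2]=[CH2:3].[H][H]`

Notes to self on the ring at the saddle point: six reacting atoms, namely Ha, Hb, C3, N2, C9 and C8. Going round it, Ha is bonded to Hb, Hb reaches for C3, C3 is tied to N2, N2 to C9, C9 to C8, and C8 closes the loop back to Ha.

The whole step is `O[C:8]#[C:9][N:2]=[CH2:3].[H][H]>>O[CH:8]=[C:9]=[N:2][CH3:3]`. The chain partner `[CH2:3]=[N:2][C:9]#[C:8]O` carries a hydroxyl group on C8, a triple bond from C8 to C9, then N2, then a methylene end at C3. The other partner is `[H][H]`. Reading the drawn structures: Ha-Hb breaks. C8-Ha forms. C3-Hb forms. C8-C9 drops to a double bond, N2-C9 rises to a double bond, and C3-N2 drops to a single bond. What comes out is `[CH3:3][N:2]=[C:9]=[CH:8]O`, a methyl group on N2 and a cumulated pair of double bonds through C9.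

All geometries, meaning the saddle point and the minima on both sides, were optimised at B3LYP-D3(BJ)/def2-SVP in the gas phase. Every other level named below is a single point on those structures.

Questions to keep open. How high is the barrier at the geometry's own level? How does the number move when only the dispersion term is taken away? What do the two levels with the other basis set give?

Convention, so I do not mix things up when I come back to this: energies are given in electronic energy at B3LYP-D3(BJ)/def2-SVP in the gas phase, unless something else is named, and a barrier is counted from the separated molecules.

At the geometry's own level the calculation gives a barrier of 30.3 kcal/mol in electronic energy above the separated molecules at B3LYP-D3(BJ)/def2-SVP in the gas phase. Next, same name minus the dispersion term: the calculation gives a barrier of 33.5 kcal/mol in electronic energy above the separated molecules at B3LYP/def2-SVP//B3LYP-D3(BJ)/def2-SVP in the gas phase. As for the dispersion term itself, at B3LYP-D3(BJ)/def2-SVP, in electronic energy, the D3(BJ) dispersion term lowers the barrier, counted from the separated molecules, by 3.2 kcal/mol.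

Then the next level in line, where the calculation gives a barrier of 36.7 kcal/mol in electronic energy above the separated molecules at M06-2X/def2-TZVP//B3LYP-D3(BJ)/def2-SVP in the gas phase. Set against the starting level, going from B3LYP-D3(BJ)/def2-SVP to M06-2X/def2-TZVP//B3LYP-D3(BJ)/def2-SVP, in electronic energy in the gas phase, raises the barrier, counted from the separated molecules, by 6.4 kcal/mol.

For the remaining level the calculation gives a barrier of 34.1 kcal/mol in electronic energy above the separated molecules at ωB97M-V/def2-TZVP//B3LYP-D3(BJ)/def2-SVP in the gas phase. Against the starting level again, going from B3LYP-D3(BJ)/def2-SVP to ωB97M-V/def2-TZVP//B3LYP-D3(BJ)/def2-SVP, in electronic energy in the gas phase, raises the barrier, counted from the separated molecules, by 3.7 kcal/mol.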